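`C[C:9](N)=[C:7](C)C.C[C:3](N)=[O:4]`

Two bonds have to be made: C3-C7 forms and O4-C9 forms. Two double bonds pay for them: C9-C7 drops to a single bond, and C3-O4 drops to a single bond as well.

Which molecules bring these atoms? C9 and C7 belong to `C[C:9](N)=[C:7](C)C`, where C9 carries a methyl and an amino group and C7 carries two methyl groups. C3 and O4 are the carbonyl group of `C[C:3](N)=[O:4]`, whose carbon also bears a methyl and an amino group. The product `C[C:3]1(N)[O:4][C:9](C)(N)[C:7]1(C)C` is a ring of three carbon atoms and one oxygen atom.

What does the passage look like at its top? At the saddle point the reacting atoms C3, O4, C9 and C7 form a ring of four atoms. The saddle point and the minima on both sides of it were optimised at B3LYP-D3(BJ)/def2-SVP in the gas phase; the other levels named below are single points on those structures.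

How high is the barrier, and how does its value depend on the level at which the energy is evaluated? A convention comes before any value: energies are given in electronic energy at B3LYP-D3(BJ)/def2-SVP in the gas phase, unless something else is named, and a barrier is counted from the separated molecules.

What do the three levels give for this step? In the calculation, the barrier in electronic energy above the separated molecules in the gas phase, always with the saddle point and the minima on both sides as optimised at B3LYP-D3(BJ)/def2-SVP, comes to 39.1 kcal/mol at B3LYP-D3(BJ)/def2-SVP, 38.9 kcal/mol at M06-2X/def2-TZVP and 37.1 kcal/mol at ωB97M-V/def2-TZVP.

How does the value at the next level stand against that of the geometry's own level? Here, in electronic energy in the gas phase, the change from B3LYP-D3(BJ)/def2-SVP to M06-2X/def2-TZVP//B3LYP-D3(BJ)/def2-SVP moves the barrier, counted from the separated molecules, by 0.2 kcal/mol, which counts as about the same.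

And the remaining level? For this one, in electronic energy in the gas phase, the change from B3LYP-D3(BJ)/def2-SVP to ωB97M-V/def2-TZVP//B3LYP-D3(BJ)/def2-SVP lowers the barrier, counted from the separated molecules, by 1.9 kcal/mol.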